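`COC(=O)[C:8]1=[C:9](c2ccccc2F)[N:1](C)[C:7](=[O:3])[C:6]1=[O:2]>>COC(=O)[C:8](/[C:9](c1ccccc1F)=[N:1]/C)=[C:6]=[O:2].[C-:7]#[O+:3]`

`CC[C:9]1=[C:8](C(=O)OC)[C:6](=[O:2])[C:7](=[O:3])[N:1]1C>>CC/[C:9]([C:8](C(=O)OC)=[C:6]=[O:2])=[N:1]\C.[C-:7]#[O+:3]`

Read from left to right, both reactions drawn here are of one class: each is a loss of carbon monoxide from a pyrrole-2,3-dione to an imidoylketene.

The single change between the two structures is the group on C9: a 2-fluorophenyl group in the 2-fluorophenyl member, an ethyl group in the ethyl member. All else in the two reactants is the same. Each reactant is built on a five-membered ring of four carbons and one nitrogen. Around that ring run N1, C7, C6, C8 and C9, and C9 closes back to N1. C7 bears the carbonyl oxygen O3 and C6 the carbonyl oxygen O2; N1 bears a methyl group, C8 a methyl ester group, and C8 and C9 share the ring's carbon-carbon double bond. In both members N1-C7 and C7-C6 break, and no bond forms between atoms that were unbonded. The ring opens, and C7 departs with O3 as carbon monoxide. In the open chain N1-C9 rises to a double bond, C6-C8 rises to a double bond, and C8-C9 drops to a single bond; in the departing carbon monoxide C7-O3 rises to a triple bond. The changed group sits on C9, the atom shared by N1-C9 and C8-C9, and C9 keeps all its neighbours; N1, one bond from C9, is the atom at which N1-C7 breaks. Beside carbon monoxide, each member gives an imidoylketene: C8 holds the methyl ester group and the ketene unit of C6 and O2, and C9 holds the changed group and the imine nitrogen N1 with its methyl group.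

One set of geometries, from the gas phase, serves both media; electronic energy and the level B3LYP-D3(BJ)/def2-SVP apply to every barrier here; which barrier is the lower is said only for gaps over 1.0 kcal/mol; for either member a barrier is the height above the reactant at its lowest located minimum. In the gas phase the barrier is 45.4 kcal/mol for the 2-fluorophenyl member and 48.4 kcal/mol for the ethyl member; between the two lies a gap of 3.0 kcal/mol, the 2-fluorophenyl member being the lower. The 2-fluorophenyl member comes to a barrier of 51.5 kcal/mol in a conductor-like polarizable continuum model of acetonitrile, the ethyl member to one of 55.2 kcal/mol: the 2-fluorophenyl member has the lower barrier, by 3.7 kcal/mol. With the change of medium the 2-fluorophenyl member's barrier moves by +6.1 kcal/mol and the ethyl member's by +6.8 kcal/mol; the ethyl member's barrier less the 2-fluorophenyl member's makes a gap of +3.0 kcal/mol before the change and of +3.7 kcal/mol after, a move of 0.7 kcal/mol. Over 202 counted pairs, made of 139 reactions of this class, 5.0 kcal/mol is the median size of a barrier's move and 0.7 kcal/mol that of a gap's; eight of ten gaps move by 1.6 kcal/mol or less; counted over the 139 pairs whose gap is called in the gas phase: the same order in the conductor-like model of acetonitrile in 125, the other order in none, too close to call in 14; this pair is among those counted. If a further pair of this class is in question, the gap in the conductor-like model of acetonitrile is estimated as the gap in the gas phase, plus or minus 1.6 kcal/mol in eight cases of ten; a barrier by itself moves by 5.0 kcal/mol in the median, at least twice as far as a gap (0.7 kcal/mol); how true the continuum model is lies outside these numbers. Worked on this pair: a move of 0.7 kcal/mol, within the allowance of 1.6 kcal/mol; and the order stands: the lower barrier is the 2-fluorophenyl member's in the gas phase and in the conductor-like model of acetonitrile.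

How often such an estimate holds was counted on some computed cases of the class; for further cases it may hold less often.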